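In `C[S@@:5]([CH2:4][CH:7]=[CH2:6])=[O:2]>>C[S:5][O:2][CH2:6][CH:7]=[CH2:4]`, the sulfur S5 of the reactant carries three groups as drawn: an unlabelled methyl group, the oxygen O2 on a double bond, and the methylene carbon C4 of an allyl group. The step drawn here, read from left to right, is a [2,3]-sigmatropic rearrangement of an allylic sulfoxide or selenoxide (the Mislow-Evans type).

The reactant is allyl methyl sulfoxide, an open chain. Next to C4 stands the methine carbon C7, which is double-bonded to the terminal methylene carbon C6. The allyl chain carries no further substituent: C4 and C6 each hold two hydrogens, and C7 holds one. The sulfur is drawn with a defined configuration, and it is the one stereocentre in the molecule. The methyl group on S5 takes part in none of the bond changes and stays on sulfur throughout.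

Across the step, the oxygen O2 is joined to the terminal carbon of the allyl chain: C6-O2 forms, a new carbon-oxygen bond. At the other end of the chain, C4-S5 breaks, and the allyl group leaves sulfur. Within the chain, C7-C4 rises to a double bond, while C6-C7 drops to a single bond. S5-O2 drops to a single bond as well, and sulfur and oxygen remain joined. At the saddle point the reacting atoms S5, O2, C6, C7 and C4 form a ring of five atoms.

The product `[CH2:4]=[CH:7][CH2:6][O:2][S:5]C` is again an open chain. O2 now stands between S5 and C6, S5 bears the methyl group and O2, C6 is a methylene carbon bound to oxygen, and C4 is the terminal methylene carbon of the double bond. The product is drawn with no stereocentre.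

Barriers from the reactant at its lowest located minimum, in electronic energy, in the gas phase, on geometries optimised at B3LYP-D3(BJ)/def2-SVP. Between B3LYP-D3(BJ)/def2-SVP and ωB97M-V/def2-TZVP this step's barrier moves by +13.1 kcal/mol: from 13.5 kcal/mol to 26.6 kcal/mol. That move has a median of +12.1 kcal/mol in its class (63 steps computed alike) and runs from +7.2 kcal/mol to +13.2 kcal/mol in eight of ten: this step lies inside that span. What to allow for on a next step of this class computed alike: 4.9 kcal/mol around the barrier at B3LYP-D3(BJ)/def2-SVP with the class's median added, as in eight of ten or more of these steps. This step's own sum, 25.6 kcal/mol, misses its barrier at ωB97M-V/def2-TZVP by 1.0 kcal/mol: within the allowance; without the median added the miss is 13.1 kcal/mol; this step is itself among the 63 steps counted.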